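`COC(=O)C[NH2+:4][BH3-:6].COC[CH:3]=[O:2]>>COC(=O)C[NH:4][BH2:6].COC[CH2:3][OH:2]`

`C1CC1[NH2+:4][BH3-:6].COC[CH:3]=[O:2]>>C1CC1[NH:4][BH2:6].COC[CH2:3][OH:2]`

The two reactions shown share their class: either one, taken from left to right as drawn, is a transfer of two hydrogens from an amine borane to a carbonyl group.

Both reactions start from the same aldehyde and end in the same alcohol, and the reacting atoms carry the same labels in each. On the left-hand side of each, that aldehyde, with its double bond C3-O2, stands beside an amine borane in which N4 carries H4 and B6 carries H6. There N4 has a formal positive charge and B6 a formal negative one. On the right-hand side stand the alcohol and a neutral boron-nitrogen compound. The right-hand side has two bonds that the left-hand side does not: H4-O2 and H6-C3 are new. Two bonds are gone: H4-N4 breaks and B6-H6 breaks. C3-O2 drops to a single bond. The one group that is changed is the group on N4. In the (methoxycarbonyl)methyl member, N4 bears a methylene carbon, and that carbon bears the ester group. In the cyclopropyl member, N4 bears a carbon of a three-membered ring. On each side of each reaction, this group stands directly on N4, an atom whose bonds change, one bond from B6 and in a different molecule from C3 and O2.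

Two reaction energies within 1.0 kcal/mol of each other are too close to call; otherwise the more negative one is named as the lower; neither the level nor the medium changes: each number is a reaction energy at B3LYP-D3(BJ)/def2-SVP in the gas phase; structures are not part of the comparison: reactants and products are those of B3LYP-D3(BJ)/def2-SVP, and so are the harmonic frequencies; for both members the reaction energy is taken between the separate, relaxed molecules of the two sides, right-hand side less left-hand side; free energy is meant at 298.15 K, with each molecule as an ideal gas at 1 atm.

Taken in electronic energy, the reaction energy is -24.3 kcal/mol in the (methoxycarbonyl)methyl member's case and -25.5 kcal/mol in the cyclopropyl member's, so that the cyclopropyl member lies 1.2 kcal/mol lower.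

In free energy, -21.7 kcal/mol is computed as the reaction energy of the (methoxycarbonyl)methyl member, -23.4 kcal/mol as that of the cyclopropyl member, so that the cyclopropyl member lies 1.7 kcal/mol lower.

The cyclopropyl member's reaction energy less the (methoxycarbonyl)methyl member's equals the energy of an exchange on paper, in which the cyclopropyl member's reaction runs forwards and the (methoxycarbonyl)methyl member's backwards.

On going from electronic energy to free energy the reaction energy of the (methoxycarbonyl)methyl member shifts by +2.6 kcal/mol, the one of the cyclopropyl member by +2.1 kcal/mol; the difference between the two changes by 0.5 kcal/mol, from -1.2 kcal/mol to -1.7 kcal/mol.

In this class, where 271 pairs of 249 reactions are counted, a reaction energy shifts by 2.0 kcal/mol in the median, a difference by 0.4 kcal/mol (sizes only); eight in ten differences change by 0.8 kcal/mol at most; ranking is possible in electronic energy for 198 pairs: in free energy the ranking comes out the same in 184, opposite in none, too close to call in 14; this pair is part of that count.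

Given a further pair from this class, the difference in electronic energy serves as the estimate in free energy, to within 0.8 kcal/mol eight times out of ten; the ranking is kept in 184 of 198 ranked pairs; for a single reaction energy the median shift is 2.0 kcal/mol, two times the difference's 0.4 kcal/mol or more; what is measured is the change of the kind of energy, not the error of the harmonic treatment.

Held against that rule, this pair's difference changes by 0.5 kcal/mol, within the rule's 0.8 kcal/mol; in electronic energy as in free energy, the lower reaction energy belongs to the cyclopropyl member.

How often such an estimate holds was counted on some computed cases of the class; for further cases it may hold less often.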